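How high is the barrier for carrying a thienyl group from boron to palladium in this complex? The step is drawn here: `[Pd+:4]([c:1]1c(ccc2NC(/C(c21)=N\NC(c1cc2ccccc2nc1C)=[O:6])=O)F)(<-[OH:7][B-:3](O)([c:8]1sccc1)O)<-[P:5](C(C)C)(C(C)C)C(C)C>>[Pd:4](<-[OH:7][B:3](O)O)(<-[P:5](C(C)C)(C(C)C)C(C)C)([c:1]1c(ccc2c1/C(=N/NC(c1cc3c(nc1C)cccc3)=[O:6])C(=O)N2)F)[c:8]1sccc1`. The source of energies and geometries is OrbMol v2, a neural network potential. On Pd4 sit the aryl carbon C1 and the boronate oxygen O7, which still holds H7. Pd4 carries triisopropylphosphine through P5. The ring of C1 carries a fluorine beside C1 and is fused to a lactam. A ring carbon of that lactam bears a hydrazone, and the far nitrogen of the hydrazone is acylated by a methylquinoline carbonyl, whose oxygen is O6. B3 carries hydroxy groups, O7 and the thiophene ring through C8. The thienyl group is the one that moves. The step is a transmetalation from a bound boronate. Pd4-C8 forms and C8-B3 breaks. At the start C8 is bound to B3 and already reaches the fourth site on Pd4.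

The drawing leaves several matters open. Does C8 reach Pd4 before it has left B3? Does boron open out as it lets go? Which atom faces P5 as the group arrives? Does H7 find O6 along the way?

Pd4-C8 is 2.32 Å in the first minimum, 2.16 Å at the transition state and 2.04 Å in the second minimum. C8-B3 is 1.66 Å in the first minimum and 1.96 Å in the transition structure. The total of the angles between the oxygens at B3 moves from 331° through 342° at the saddle point to 360°. Around Pd4, C8 faces P5 and O7 faces C1 at the saddle. The angle C1-Pd4-C8 is 104° in the first minimum, 93° at the saddle point and 85° in the second minimum. The angle P5-Pd4-C8 runs from 170° in the transition structure to 174° in the second minimum. Pd4-P5 runs from 2.28 Å in the first minimum to 2.31 Å in the transition state and to 2.37 Å in the second minimum. The potential stands in for ωB97M-V/def2-TZVPD. At the saddle point H7···O6 measures 2.0 Å; it is 2.9 Å in the first minimum and 1.8 Å in the second minimum.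

Gas-phase electronic energy is meant, measured from the starting minimum. The path passes over a barrier of 7.7 kcal/mol. The path was followed from one starting conformer. The step ends 9.4 kcal/mol below its start, which leaves a return barrier of 17.1 kcal/mol. These figures belong to this single step. The remaining steps of the cycle were left out.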